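`c1cc(Cl)c[c:7]([NH:1][C:5]([c:4]2oc(c[cH:6]2)[N+](=O)[O-])=[O:8])[c:2]1OC`

The part that moves is the link C5-N1, between the carbonyl carbon bearing O8 and the nitrogen that carries H1 and a benzene ring with chlorine and methoxy substituents. On its other side, C5 is bonded through C4 to a furan ring that bears a nitro group.

`c1cc(Cl)c[c:7]([NH:1][C:5]([c:4]2oc(c[cH:6]2)[N+](=O)[O-])=[O:8])[c:2]1OC`

The motion is a rotation around the bond from carbon to nitrogen of an N-aryl amide. The side of O8 is held by C7 at the start and by H1 at the end. The source of energies and coordinates is the neural network potential OrbMol v2.

Working from the drawing alone, the forecaster took C5-N1 as an amide link with partial double-bond character, whose turning would break the overlap of the nitrogen lone pair with the carbonyl. The starting form, with C7 on the oxygen side and H1 pointing away from O8, was judged nearly planar, helped by contacts of H1 with the methoxy oxygen on C2 and with the furan ring oxygen, and by a weak contact between an aryl hydrogen and O8. The end form was thought clearly higher, for those contacts were lost there, the rings met, and the aryl ring had to twist. For the barrier, the forecaster began from a simple amide in the gas phase and reduced the figure because the aryl group on N1 competed for the lone pair. The nitrofuran was taken to make C5 more electron-hungry and to raise the barrier somewhat, with conjugation between the ring and the carbonyl offsetting part of that, and the loss of the hydrogen contact at the saddle was judged to add a little more. At the saddle, N1 was pictured as pyramidal and C5-N1 as approaching a single bond.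

The potential was built to copy ωB97M-V/def2-TZVPD. The calculation then took the path from the start through a saddle point to the end. Gas-phase electronic energy is meant, counted from the starting minimum. The path carries a barrier of 13.4 kcal/mol. The path began from one starting conformer. The forecast of 16.5 kcal/mol for the barrier lay 3.1 kcal/mol too high. The second minimum sits 4.0 kcal/mol above the first. The end form carries a return barrier of 9.4 kcal/mol. For end minus start the guess was 6.0 kcal/mol, 2.0 kcal/mol too high.

The geometry along the path runs as follows. At the start C5-N1 is 1.36 Å, at the transition state 1.44 Å, at the end 1.37 Å. The guess for the axis at the transition state, 1.43 Å, turned out 0.01 Å too short. At the start the angle sum at N1 is 360°, at the transition state about 340°, at the end 360°. The dihedral angle O8-C5-N1-H1 reads 67° at the transition state, against about 175° at the start and about 15° at the end. The torsion O8-C5-N1-C7 reads -62° at the saddle point, against about -5° at the start and about -170° at the end. At the saddle point both groups on N1 lean toward O8, one on each face of the carbonyl plane. A turn about C7-N1 comes with the motion: the twist about C7-N1 (zero when flat) is about 0° at the start, about 35° in the transition structure and about 45° at the end. A turn about C5-C4 comes with the motion: the twist about C5-C4 (zero when flat) goes from about 15° at the start to about 5° at the saddle and to about 35° at the end. C5-C4 passes from 1.49 Å through 1.47 Å in the transition state to 1.49 Å. Just one of the two paths over the top was calculated.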